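In the reaction `C/[N:4]=[C:5](\O)C[CH2:1][C:9]#N>>C[N:4]([C:9]#N)[C:5]1(O)C[CH2:1]1`, N4 bears a methyl group and is doubly bonded to C5; C5 bears a hydroxyl group and a methylene carbon; that methylene carbon is joined to C1, a second methylene carbon, and C1 carries the cyano group through C9. A carbon-carbon bond forms, a carbon-nitrogen bond forms, a carbon-carbon bond breaks and a carbon-nitrogen double bond becomes a single bond: this pattern the step shares with the other members of its class, steps that start from one molecule, all from a public data set, all recomputed alike. Membership goes by the changing bonds and by which of them share an atom, not by what else the molecule bears; the largest member has 10 non-hydrogen atoms.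

Which atoms of the chain become linked? C1 and C5 have one methylene carbon between them. C1-C5 forms across that gap and closes a three-membered carbon ring, and C1-C9 breaks, which takes the cyano group off C1.

Where does the cyano group go? N4-C9 forms, joining the cyano carbon to the nitrogen, and C5-N4 drops to a single bond.

What is new in the product? `C[N:4]([C:9]#N)[C:5]1(O)C[CH2:1]1` is a cyclopropane. C5 is a ring carbon bearing the hydroxyl group and N4, C1 is a ring methylene carbon, and N4 is an amine nitrogen bearing the methyl group and the cyano group.

What do the reacting atoms form at the saddle point? C1, C5, N4 and C9 form a ring of four atoms there.

Electronic energies in the gas phase, barriers from the minimum at the reactant end of the path; both levels on geometries from B3LYP-D3(BJ)/def2-SVP.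

This step's barrier is 85.7 kcal/mol at B3LYP-D3(BJ)/def2-SVP and 93.4 kcal/mol at ωB97M-V/def2-TZVP: it moves by +7.7 kcal/mol. The class's own record, 101 steps computed alike: a median move of -0.3 kcal/mol, eight of ten from -3.8 kcal/mol to +4.2 kcal/mol: this step lies over the upper end of that span.

A small median move, -0.3 kcal/mol: the allowance is what to mind; what carries over to a next step computed alike is the barrier at B3LYP-D3(BJ)/def2-SVP plus the class's median, with an allowance of 4.5 kcal/mol, as an estimate of the barrier at ωB97M-V/def2-TZVP: of the steps counted, eight of ten or more bear that out. Left as it stands, this step's 85.7 kcal/mol at B3LYP-D3(BJ)/def2-SVP lies 7.7 kcal/mol from its barrier at ωB97M-V/def2-TZVP; the sum with the median, 85.4 kcal/mol, is 8.0 kcal/mol off, outside the allowance; for this one step adding the median widens the miss. This step is one of the 101 steps counted.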